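Here is the step on the board: `[CH:8](=[N:6]\c1ccc(F)cc1)/CCC(CCC)([N+](=O)[O-])CCC.C1C[C@H]([N:2]([C:3]2CCCC[CH:10]=2)C1)[C:4]([OH:1])=O>>Fc1ccc(cc1)[NH:6][C@H:8]([C@H:10]1CCCC/[C:3]1=[N+:2]1\CCC[C@H]1[C:4]([O-:1])=O)CCC([N+](=O)[O-])(CCC)CCC`. On the left, C8 is an imine carbon with one hydrogen, joined through two methylene groups to a carbon that bears a nitro group and two propyl groups. N6, its partner in the double bond, carries the fluorophenyl ring. In the other molecule, C10 is the alkene carbon with one hydrogen, and its neighbour C3 bears N2, the nitrogen of the proline ring. The ring carbon next to N2 carries the acid group, where C4 is the carbonyl carbon and O1 holds H1.

Now we compare the two sides. C8-C10 forms, N6-H1 forms and H1-O1 breaks. C3-C10 and C8-N6 each drop to a single bond, while N2-C3 becomes a double bond. On the right, N2 has a formal positive charge and O1 a formal negative one. In kind, the step is an addition of a proline enamine to an imine.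

How high is the barrier to all this? Is it one number or several for the one saddle point? Which kind of energy do we quote, and from where do we count it?

We need a convention: counting starts at the separated molecules, with gas-phase electronic energy, except where stated. Both energies and geometries were taken from OrbMol v2, which is a neural network potential. This step has a barrier of 2.3 kcal/mol above the isolated molecules, in electronic energy. The path started from a single starting conformer.

The treatment of low modes after Grimme gives each vibration an entropy between that of a harmonic oscillator and that of a free rotor, nearer the rotor the softer the vibration, while zero-point energy and enthalpy stay harmonic. With that treatment we write down a barrier of 19.8 kcal/mol above the isolated molecules, in free energy (low modes after Grimme, at 298 K and 1 atm). In the calculation, free energy in place of electronic energy lifts the barrier measured from the isolated molecules by 17.5 kcal/mol.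

Now the zero of the count. Here the step shows a barrier of 17.7 kcal/mol above the complex of the two partners, in electronic energy. On our board, the electronic barrier is 15.4 kcal/mol higher from the two partners' complex than from the separate molecules. The same saddle point also carries a barrier of 19.5 kcal/mol above the two partners' complex, in free energy.

And where does the step lead? It shows a reaction energy that comes to -0.3 kcal/mol between the two end minima (from the complex, not from the isolated molecules), in electronic energy. The potential was fitted to ωB97M-V with def2-TZVPD. To agree with DFT on like steps, the energy of the saddle point was lowered by three tenths of a kcal/mol. Zero-point energy is left out of the electronic energies, and a hydrogen moves in this step.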